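In the reaction as drawn, `C/[N:5]=[C:6](\C)[CH-:1][N+:7]#[C:2]C(F)(F)F>>C[n:5]1[c:6](C)[cH:1][n:7][c:2]1C(F)(F)F`, a methyl group sits on N5, another methyl group sits on C6, C1 bears one hydrogen, and a trifluoromethyl group sits on C2, while N7 carries no substituent beyond its two neighbours in the chain. As drawn, from left to right, this step is a ring closure of a C-imidoyl nitrile ylide to an imidazole. The reactant `C/[N:5]=[C:6](\C)[CH-:1][N+:7]#[C:2]C(F)(F)F` is an open chain whose backbone runs through the five atoms N5, C6, C1, N7 and C2. N5 is double-bonded to C6, and C6 is singly bonded to C1. C1 carries the formal negative charge and is attached to N7. N7 carries the formal positive charge and is triple-bonded to C2. The molecule is neutral overall, and the two ends of the backbone are N5 and C2. These two end atoms are the ones that become bonded: C2-N5 forms, and it is the one new bond of the step. No bond breaks in the drawn change. Along the backbone, C6-N5 drops to a single bond, C1-C6 rises to a double bond, and the triple bond C2-N7 becomes a double bond. The product `C[c:6]1[cH:1][n:7][c:2](C(F)(F)F)[n:5]1C` has a five-membered ring and no formal charges. N5 now bears three single bonds, one of them to C2, and C2 now bears its trifluoromethyl group between two ring nitrogens. The two methyl groups, the hydrogen and the trifluoromethyl group all stay on the atoms that bore them in the reactant. Geometries from B3LYP-D3(BJ)/def2-SVP; on them electronic energies in the gas phase, barriers from the reactant at its lowest located minimum. The barrier of this step: 3.6 kcal/mol at B3LYP/def2-SVP; 3.0 kcal/mol at B3LYP-D3(BJ)/def2-SVP; the move, -0.6 kcal/mol. Among the 42 steps of its class computed alike the median move is -0.9 kcal/mol; between -1.2 kcal/mol and 0.0 kcal/mol lie eight of ten: this step lies inside that span. Add the class's median to a barrier at B3LYP/def2-SVP: in eight of ten or more of these steps the sum lay within 0.9 kcal/mol of the barrier at B3LYP-D3(BJ)/def2-SVP; on a next step of the class allow for as much. On this step itself 3.6 kcal/mol with the median added gives 2.7 kcal/mol, 0.3 kcal/mol from the 3.0 kcal/mol at B3LYP-D3(BJ)/def2-SVP: within that allowance; taken as it is, the barrier at B3LYP/def2-SVP misses that at B3LYP-D3(BJ)/def2-SVP by 0.6 kcal/mol; this step is itself among the 42 steps counted.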